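What happens, bond by bond and in energy, when the sulfide `C[S:4]Cc1cccc(F)c1` meets the alkyl halide `CC(=O)[CH2:7][Br:5]`?

Start at the reactant end, with the two partners as drawn on the left. In the sulfide, S4 is bonded to two carbons: a methyl carbon and a methylene carbon, and that methylene carbon carries a benzene ring with a fluorine atom in the meta position. In the alkyl halide, C7 is a methylene carbon bonded to Br5 and to the carbonyl carbon of an acetyl group. As drawn, the whole reaction is `C[S:4]Cc1cccc(F)c1.CC(=O)[CH2:7][Br:5]>>CC(=O)[CH2:7][S@+:4](C)Cc1cccc(F)c1.[Br-:5]`. As drawn, from left to right, this step is a bimolecular alkylation of a sulfide by an alkyl halide to a sulfonium salt.

Comparing the two sides of the drawing gives the bonds that must change: S4-C7 forms and C7-Br5 breaks. Every other bond stands on both sides. S4 keeps its methyl carbon and its methylene carbon, and gains C7 as a third neighbour. C7 keeps its two hydrogens and its bond to the carbonyl carbon. On the right, S4 carries three carbons and a formal positive charge in the cation `CC(=O)C[S@+](C)Cc1cccc(F)c1`, and Br5 stands alone with a formal negative charge as `[Br-]`. The ketone group and the fluorinated ring are the same on both sides.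

Now for the path. The path has a single stage. Unless something else is named, an energy here is an electronic energy at B3LYP-D3(BJ)/ma-def2-SVP (with p functions on hydrogen) in a conductor-like polarizable continuum model of acetonitrile, and a barrier is counted from the complex of the two partners; the geometries were optimised in that medium too. Bond orders are Wiberg bond orders in the IAO basis and charges are IAO charges.

The atoms to watch are S4, C7 and Br5. In the calculation, 23% into the stretch of the path in which the bonds change, the electronic energy at B3LYP-D3(BJ)/ma-def2-SVP (with p functions on hydrogen) in a conductor-like polarizable continuum model of acetonitrile stands at 8.5 kcal/mol above the complex of the two partners; S4-C7 is 2.70 Å long (bond order 0.15), C7-Br5 is 2.22 Å long (0.74).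

Where does the transition state lie? On the computed path, the transition state comes at 49% of the stretch of the path in which the bonds change.

What is its position by bond order? The two forming and breaking bonds have made 48% of their change in bond order at the transition state, on average: by that measure (under 40% early, over 60% late) it is central; where it lies on the way, in per cent of the stretch, is another measure.

How high is the barrier? The calculation gives a barrier of 12.4 kcal/mol in electronic energy above the complex of the two partners at B3LYP-D3(BJ)/ma-def2-SVP (with p functions on hydrogen) in a conductor-like polarizable continuum model of acetonitrile. Beside it stands a barrier of 19.4 kcal/mol in electronic energy above the complex of the two partners at ωB97M-V/def2-TZVP//B3LYP-D3(BJ)/ma-def2-SVP (with p functions on hydrogen) in a conductor-like polarizable continuum model of acetonitrile.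

The bonds to look at here are S4-C7 and C7-Br5. On the product side of the transition state, 75% into the stretch of the path in which the bonds change, the electronic energy at B3LYP-D3(BJ)/ma-def2-SVP (with p functions on hydrogen) in a conductor-like polarizable continuum model of acetonitrile stands at 7.7 kcal/mol above the complex of the two partners; S4-C7 is 2.16 Å long (bond order 0.70), C7-Br5 is 2.72 Å long (0.17).

The point at 75% of that stretch is not the path's end: its energy stands 16.4 kcal/mol above the minimum at the product end of the path. The step has a -8.7 kcal/mol reaction energy in electronic energy between the minima at the two ends of the path at B3LYP-D3(BJ)/ma-def2-SVP (with p functions on hydrogen) in a conductor-like polarizable continuum model of acetonitrile.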